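`Br/[CH:3]=[CH:6]/[CH:4]=[CH2:1].O=C1C=C(F)C(=O)[CH:5]=[CH:2]1`

I start with the bonds. Two bonds form: C1-C5 and C3-C2. Nothing is marked as breaking. The diene is `Br/[CH:3]=[CH:6]/[CH:4]=[CH2:1]`, with bromine on C3. Its partner is `O=C1C=C(F)C(=O)[CH:5]=[CH:2]1`, a six-membered ring with two carbonyl groups and a fluorine on the double bond that stays out of the reaction. C5 and C2 are the two carbons of the other double bond. I go round the reacting atoms. C1-C4 drops to a single bond. C6-C3 drops to a single bond. C5-C2 drops to a single bond. C4-C6 rises to a double bond. The reacting atoms make a ring of six at the transition state, and the approach is exo. The product is `O=C1C=C(F)C(=O)[C@@H]2CC=C[C@@H](Br)[C@H]12`.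

Now the questions. How high is the saddle point? And which number do I mean when I say that?

I fix a convention before any number: the level is ωB97M-V/def2-TZVP//B3LYP-D3(BJ)/def2-SVP in the gas phase and the energies are given in electronic energy, unless something else is named; a barrier is counted from the separated molecules. On those terms I get a barrier of 17.6 kcal/mol in electronic energy above the separated molecules at ωB97M-V/def2-TZVP//B3LYP-D3(BJ)/def2-SVP in the gas phase.

I change the kind of energy, one move at a time. Zero-point energy comes next, and the result is a barrier of 19.3 kcal/mol in electronic energy with zero-point energy above the separated molecules at ωB97M-V/def2-TZVP//B3LYP-D3(BJ)/def2-SVP in the gas phase. Then the thermal terms: going from electronic energy to enthalpy at B3LYP-D3(BJ)/def2-SVP in the gas phase moves the barrier, counted from the separated molecules, by 0.9 kcal/mol, which counts as about the same. Then free energy. The free energy of activation is the free energy of the saddle point minus that of the starting molecules, at a stated temperature and standard state. Here going from electronic energy to free energy (harmonic, 1 atm) at B3LYP-D3(BJ)/def2-SVP in the gas phase raises the barrier, counted from the separated molecules, by 15.3 kcal/mol. What does another treatment of the low modes give? I find a barrier of 33.6 kcal/mol in free energy (low modes after Grimme, 1 atm) above the separated molecules at ωB97M-V/def2-TZVP//B3LYP-D3(BJ)/def2-SVP in the gas phase. What does the standard state do to that same quantity? With it changed, the value is a barrier of 31.8 kcal/mol in free energy (low modes after Grimme, 1 M) above the separated molecules at ωB97M-V/def2-TZVP//B3LYP-D3(BJ)/def2-SVP in the gas phase.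

I go back to electronic energy and vary the level, geometries untouched. What does each level say? In short, with the saddle point and the minima on both sides kept as optimised at B3LYP-D3(BJ)/def2-SVP, the barrier in electronic energy above the separated molecules in the gas phase comes to 10.5 kcal/mol at B3LYP-D3(BJ)/def2-SVP, 22.5 kcal/mol at B3LYP/6-31G(d), 14.2 kcal/mol at B3LYP-D3(BJ)/def2-TZVP, 15.4 kcal/mol at ωB97X-D/def2-SVP and 17.6 kcal/mol at ωB97M-V/def2-TZVP. Against the geometry's own level I note two moves. One: going from B3LYP-D3(BJ)/def2-SVP to B3LYP/6-31G(d)//B3LYP-D3(BJ)/def2-SVP, in electronic energy in the gas phase, raises the barrier, counted from the separated molecules, by 12.1 kcal/mol. The other: going from B3LYP-D3(BJ)/def2-SVP to ωB97X-D/def2-SVP//B3LYP-D3(BJ)/def2-SVP, in electronic energy in the gas phase, raises the barrier, counted from the separated molecules, by 5.0 kcal/mol.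

The medium is left. What does a continuum around the molecules do? For acetonitrile, going from the gas phase to a conductor-like polarizable continuum model of acetonitrile at B3LYP-D3(BJ)/def2-SVP, in electronic energy, lowers the barrier, counted from the separated molecules, by 1.2 kcal/mol. With the second acetonitrile model, going from the gas phase to the SMD (solvation model based on density) continuum model of acetonitrile at B3LYP-D3(BJ)/def2-SVP, in electronic energy, moves the barrier, counted from the separated molecules, by 0.9 kcal/mol, which counts as about the same. For toluene, going from the gas phase to the SMD (solvation model based on density) continuum model of toluene at B3LYP-D3(BJ)/def2-SVP, in electronic energy, moves the barrier, counted from the separated molecules, by 0.5 kcal/mol, which counts as about the same.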